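Start where nothing has happened yet and ask what the drawings alone allow one to say. One partner is `[CH2:5]=[O+:1][O-:8]`, a chain of three heavy atoms: the methylene carbon C5, the central oxygen O1 with a formal positive charge, and the terminal oxygen O8 with a formal negative charge. The other partner is `C[C:3]1=[CH:7]CCCC1=O`, a six-membered ring holding a ketone group and, next to it, the double bond between C3 and C7. C3 bears the methyl group and is joined to the carbonyl carbon. C7 bears a hydrogen.

What has to change to reach `C[C@@:3]12C(=O)CCC[C@@H:7]1[CH2:5][O:1][O:8]2`? C5-C7 forms and O8-C3 forms. C5-O1 drops to a single bond, and C7-C3 drops to a single bond. In the product the atoms C3, C7, C5, O1 and O8 make up a five-membered ring, fused to the six-membered ring along the old double bond. The oxygen-oxygen link is still there. The saddle point located for this path has the exo shape.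

That is all the drawings tell. Three things remain open. How high is the barrier? Where on the path does the transition state lie? How far has each of the two new bonds come at a given point?

An answer in numbers needs its conventions settled beforehand. On the energies: what follows is electronic energy at B3LYP-D3(BJ)/def2-SVP in the gas phase wherever nothing else is named, with each barrier counted from the complex of the two partners. On the electronic measures: the charges are IAO charges and the bond orders are of Wiberg's kind, in the IAO basis.

Now to the reactant end. What needs to be known there is how distant the two pairs of atoms are and what the energy is. In the calculation, at 1% of the stretch of the path in which the bonds change the electronic energy at B3LYP-D3(BJ)/def2-SVP in the gas phase is 1.1 kcal/mol above the complex of the two partners, with C5-C7 at 2.66 Å (bond order 0.10), O8-C3 at 2.67 Å (0.06).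

The next thing to ask is where the top of the path stands. On that count, the transition state lies at 25% of the stretch of the path in which the bonds change. What do the two contacts look like at that place? The optimised path shows that at 25% of the stretch of the path in which the bonds change the electronic energy at B3LYP-D3(BJ)/def2-SVP in the gas phase is 2.3 kcal/mol above the complex of the two partners, with C5-C7 at 2.36 Å (bond order 0.25), O8-C3 at 2.46 Å (0.15). Is this an early or a late saddle point? Here judged by how far the bond changes have come, the transition state is early. Does anything interrupt the way to the product, a second hump or a resting place? According to the computed profile, the path has a single stage.

A sceptic wants the height stated as a barrier and wants to see it at a second level. The path's own top corresponds to a 2.3 kcal/mol barrier in electronic energy above the complex of the two partners at B3LYP-D3(BJ)/def2-SVP in the gas phase. On the same geometries, the second level gives a 3.6 kcal/mol barrier in electronic energy above the complex of the two partners at ωB97M-V/def2-TZVP//B3LYP-D3(BJ)/def2-SVP in the gas phase.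

What of the progress of each new bond by itself? For the carbon-carbon contact, C5-C7 is half changed at 44% of the stretch of the path in which the bonds change. For the oxygen-carbon contact, O8-C3 is half changed at 59% of that stretch.

What remains is the product end: the two lengths, the two bond orders, and the energy once the five-membered ring is closed. There, at 100% of the stretch of the path in which the bonds change the electronic energy at B3LYP-D3(BJ)/def2-SVP in the gas phase is 46.2 kcal/mol below the complex of the two partners, with C5-C7 at 1.57 Å (bond order 0.96), O8-C3 at 1.58 Å (0.85).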